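What could anyone know before any calculation? The forecaster had this much: `C[C:9](=O)[C@@:5]1(C)[CH:3]=[CH:7][C:2](Br)=[CH:1]1>>C[C:9](=O)[C@H:1]1[C:5](C)=[CH:3][CH:7]=[C:2]1Br`. It also had the level, the medium and the bonds that change, but it had no number of the calculation: no energy, no distance at the saddle point, no bond order.

The drawing itself can be read with confidence. On the left stands a five-membered ring whose quaternary carbon, C5, bears a methyl group and an acetyl group. The carbonyl carbon of that acetyl group is C9. The ring bonds C3-C7 and C1-C2 are drawn double, and C2 bears the bromine. C1 is a ring neighbour of C5. On the right, C1 carries a hydrogen and the acetyl group, while C5 keeps its methyl group. So C9-C5 breaks and C9-C1 forms in the same step. In the drawing, C5-C3 and C2-C7 rise to double bonds, while C7-C3 and C1-C2 drop to single bonds.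

As drawn, from left to right, this step is a [1,5]-sigmatropic shift of an acyl group around a cyclopentadiene ring.

The structures stop there, and everything further has to be reasoned. The forecaster reasoned that an acyl group should be a good migrating group. The forecaster argued that the electrophilic carbonyl carbon could accept electron density from the diene. The forecaster concluded that the bridged arrangement would be stabilised better than for a simple alkyl group. The forecaster inferred its barrier from that stabilisation. The forecaster judged that the product would lie below the reactant, since the methyl group would end up on an alkene carbon and donate into the diene. The bromine on C2 stands beside the receiving carbon C1. The forecaster reasoned that this bromine would withdraw electron density and disfavour positive character on C1. The forecaster concluded that the transition state would be early. The forecaster expected C9-C5 to be stretched moderately at that point, and it expected C9-C1 to be still longer.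

What has to be known to test all this? We need a saddle point joining the two ends, its height, the two distances there, and the progress of the bonds. The search for the saddle point comes before everything else, and the calculation locates one with a single imaginary frequency of 505i cm-1.

How high does that saddle point stand? Unless something else is named, an energy here is a free energy (low modes after Grimme, 1 atm) at ωB97X-D/def2-TZVP on geometries from B3LYP-D3(BJ)/def2-SVP in the gas phase and a barrier is counted from the reactant at its lowest located minimum. The climb comes out as a 20.9 kcal/mol barrier above the reactant at its lowest located minimum, in free energy (low modes after Grimme, 1 atm) at ωB97X-D/def2-TZVP//B3LYP-D3(BJ)/def2-SVP in the gas phase. The blind forecast of 21.0 kcal/mol for the barrier in free energy (low modes after Grimme, 1 atm) above the reactant at its lowest located minimum at ωB97X-D/def2-TZVP//B3LYP-D3(BJ)/def2-SVP in the gas phase lies 0.1 kcal/mol over the calculated value and counts as a hit.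

What of the two ends of the step? For the overall step the calculation has a -3.7 kcal/mol reaction energy between the reactant and the product, each at its lowest located minimum, in free energy (low modes after Grimme, 1 atm) at ωB97X-D/def2-TZVP//B3LYP-D3(BJ)/def2-SVP in the gas phase.

Now the distances, beginning with the bond that breaks. The path opens with a C9-C5 distance of 1.56 Å at the reactant end of the path. The saddle point has a C9-C5 distance of 1.93 Å at the transition state. The forecast of 2.08 Å for C9-C5 is 0.15 Å longer than the calculated value and counts as a hit. For the bond that forms, the same structure has a C9-C1 distance of 1.93 Å. The forecast of 2.22 Å for C9-C1 is 0.29 Å longer than the calculated value. The path closes with a C9-C1 distance of 1.55 Å at the product end of the path.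

Which motion carries the molecule over the saddle point? C9-C1 makes up 51% of the stretching of the two forming and breaking bonds in the imaginary mode, and C9-C5 makes up 49% of the stretching of the two forming and breaking bonds in the imaginary mode.

Distances leave one thing open, and that is the state of the bonding. Bond orders are Wiberg bond orders in the IAO basis and charges are IAO charges, at B3LYP-D3(BJ)/def2-SVP. The optimised saddle point carries a bond order of 0.41 for C9-C1 at the transition state beside a bond order of 0.42 for C9-C5. Around the ring, the same structure has a bond order of 1.30 for C5-C3 and a bond order of 1.38 for C2-C7. Two other ring bonds show a bond order of 1.34 for C1-C2 and a bond order of 1.45 for C7-C3.

How far along the path do these values stand? C9-C1 stands at 43% of its change in bond order, and C9-C5 stands at 54% of its change in bond order. The two forming and breaking bonds have made 48% of their change in bond order on average, with a synchronicity of 0.88 at the transition state. Where, then, does the saddle point lie between the two ends? The blind forecast that the transition state would be early does not hold: the transition state is central.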